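Student: How high is the barrier of this step, `COC(=O)[C:7]#[N+:2][N-:4]C.C[C:8](CC(F)(F)F)=[O:6]>>COC(=O)[C:7]1=[N:2][N:4](C)[C@@:8](C)(CC(F)(F)F)[O:6]1`, and how far does that number differ from one level of theory to another?

Tutor: Let us begin with the bonds. Two have to be made: C7-O6 and N4-C8. No bond is drawn as breaking outright. O6-C8, the carbonyl bond of `C[C:8](=[O:6])CC(F)(F)F`, drops to a single bond. C7-N2 is drawn triple in `C[N-:4][N+:2]#[C:7]C(=O)OC` and double in the product `COC(=O)[C:7]1=[N:2][N:4](C)[C@@:8](C)(CC(F)(F)F)[O:6]1`. Now read the chain of three atoms in the first reactant. C7 carries the ester group and is bonded to N2, which bears the formal positive charge. N2 is bonded to N4, which bears the formal negative charge and a methyl group. In the second reactant, C8 carries a methyl group and a methylene group joined to the trifluoromethyl group. So the two ends of the chain meet the two ends of the carbonyl group: C7 meets O6, and N4 meets C8.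

As drawn, from left to right, this step is a 1,3-dipolar cycloaddition of a nitrile imine to a carbonyl group.

One saddle point lies between the two sides, and at it the reacting atoms form a ring of five atoms. That saddle point and the minima on both sides were optimised at B3LYP-D3(BJ)/def2-SVP in gas phase, and every other level here is a single point on those structures. Here the level is B3LYP-D3(BJ)/def2-SVP in the gas phase, energies are told in electronic energy and a barrier is measured from the separated molecules, save where something else is named. What happens to the barrier when the level changes and the structures stay as they are? Which way does each change go, and how high does the barrier stand at each level?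

Start with a change of basis set alone: from B3LYP-D3(BJ)/def2-SVP to B3LYP-D3(BJ)/6-31G(d)//B3LYP-D3(BJ)/def2-SVP the barrier, counted from the separated molecules, moves by 0.3 kcal/mol: the two values count as about the same; both barriers are in electronic energy in the gas phase. Now change the functional and keep the basis set of the geometry: from B3LYP-D3(BJ)/def2-SVP to PBE0-D3(BJ)/def2-SVP//B3LYP-D3(BJ)/def2-SVP the barrier, counted from the separated molecules, moves by 0.1 kcal/mol: the two values count as about the same; both barriers are in electronic energy in the gas phase. That same functional then takes the other basis set: from B3LYP-D3(BJ)/def2-SVP to PBE0-D3(BJ)/def2-TZVP//B3LYP-D3(BJ)/def2-SVP the barrier, counted from the separated molecules, rises by 3.2 kcal/mol; both barriers are in electronic energy in the gas phase. The next level has a new functional on that basis set: from B3LYP-D3(BJ)/def2-SVP to ωB97M-V/def2-TZVP//B3LYP-D3(BJ)/def2-SVP the barrier, counted from the separated molecules, rises by 3.9 kcal/mol; both barriers are in electronic energy in the gas phase. The remaining level has another functional, on the basis set of the geometry: from B3LYP-D3(BJ)/def2-SVP to ωB97X-D/def2-SVP//B3LYP-D3(BJ)/def2-SVP the barrier, counted from the separated molecules, rises by 2.9 kcal/mol; both barriers are in electronic energy in the gas phase.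

How high, then, is the saddle point at each level? Keeping the structures of the saddle point and of the minima on both sides as B3LYP-D3(BJ)/def2-SVP gave them, the barrier in electronic energy above the separated molecules in the gas phase is 4.1 kcal/mol at B3LYP-D3(BJ)/def2-SVP, 3.8 kcal/mol at B3LYP-D3(BJ)/6-31G(d), 4.0 kcal/mol at PBE0-D3(BJ)/def2-SVP, 7.3 kcal/mol at PBE0-D3(BJ)/def2-TZVP, 8.0 kcal/mol at ωB97M-V/def2-TZVP and 7.0 kcal/mol at ωB97X-D/def2-SVP.

Now the two ends of the step, the reactants on one side and the product on the other. For the level of the geometry, the calculation gives a -49.2 kcal/mol reaction energy between the separate, relaxed molecules of the two sides, in electronic energy at B3LYP-D3(BJ)/def2-SVP in the gas phase. With the change of basis set alone, the step has a -48.9 kcal/mol reaction energy between the separate, relaxed molecules of the two sides, in electronic energy at B3LYP-D3(BJ)/6-31G(d)//B3LYP-D3(BJ)/def2-SVP in the gas phase. The next functional brings a -57.2 kcal/mol reaction energy between the separate, relaxed molecules of the two sides, in electronic energy at PBE0-D3(BJ)/def2-SVP//B3LYP-D3(BJ)/def2-SVP in the gas phase. On the other basis set, the step carries a -50.6 kcal/mol reaction energy between the separate, relaxed molecules of the two sides, in electronic energy at PBE0-D3(BJ)/def2-TZVP//B3LYP-D3(BJ)/def2-SVP in the gas phase. The remaining two levels come to a -53.7 kcal/mol reaction energy between the separate, relaxed molecules of the two sides, in electronic energy at ωB97M-V/def2-TZVP//B3LYP-D3(BJ)/def2-SVP in the gas phase and a -57.0 kcal/mol reaction energy between the separate, relaxed molecules of the two sides, in electronic energy at ωB97X-D/def2-SVP//B3LYP-D3(BJ)/def2-SVP in the gas phase.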